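In `C[C:2]1=[CH:7]CC[CH:3]=[CH:8]1.[CH2:9]=[O:4]>>C[C:2]1=[CH:8][C@@H:3]2CC[C@H:7]1[CH2:9][O:4]2`, C7-C9 forms and C3-O4 forms; C7-C2 drops to a single bond, C8-C3 drops to a single bond and C9-O4 drops to a single bond, while C2-C8 rises to a double bond. The step drawn here, read from left to right, is a hetero-Diels-Alder reaction of a diene with a heterodienophile.

The diene is a cyclohexadiene: a six-membered carbon ring in which C7-C2 and C8-C3 are the two double bonds, linked through C2-C8. Its four diene carbons run C7, C2, C8, C3, and the remaining two ring atoms are methylene groups that connect C3 back to C7. The one substituent is a methyl group on C2, an inner diene carbon, and C2 carries no hydrogen. C8, the other inner carbon, bears one hydrogen, and the two diene ends, C7 and C3, bear one hydrogen each. The heterodienophile is formaldehyde: C9 bears two hydrogens, and O4 bears nothing beyond its double bond to C9.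

The product is a bicyclic ether. A new six-membered ring runs through C7, C9, O4, C3, C8 and C2, alongside the old carbon ring, and C3 and C7 are now bridgeheads joined by three two-atom bridges: O4 with C9, the old methylene pair, and C8 with C2, which holds the one remaining double bond. C9 is now a methylene group on C7, the diene end next to the methyl-bearing C2, and O4 is an ether oxygen on C3, the end next to C8. C3 and C7 each keep one hydrogen and are drawn as defined stereocentres.

Barriers from the separated molecules, in electronic energy, in the gas phase, on geometries optimised at B3LYP-D3(BJ)/def2-SVP. Between B3LYP-D3(BJ)/def2-SVP and B3LYP-D3(BJ)/def2-TZVP this step's barrier moves by +3.2 kcal/mol: from 14.1 kcal/mol to 17.3 kcal/mol. Among the 638 steps of its class computed alike the median move is +3.9 kcal/mol; between +3.0 kcal/mol and +4.9 kcal/mol lie eight of ten: this step lies inside that span. The barrier at B3LYP-D3(BJ)/def2-SVP with the class's median added came within 1.0 kcal/mol of the barrier at B3LYP-D3(BJ)/def2-TZVP in eight of ten or more of these steps: allow for as much on a next step of the class. On this step itself 14.1 kcal/mol with the median added gives 18.0 kcal/mol, 0.7 kcal/mol from the 17.3 kcal/mol at B3LYP-D3(BJ)/def2-TZVP: within that allowance.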